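The bonds to be made and broken stand labelled in `C[CH:4]=[O:8].N[NH:1][CH3:5]>>C[C@H:4]([O:8][CH3:5])[NH:1]N`: N1-C4 and C5-O8 form, and C5-N1 breaks. A carbon-nitrogen bond forms, a carbon-oxygen bond forms, a carbon-nitrogen bond breaks and a carbon-oxygen double bond becomes a single bond: this pattern the step shares with the other members of its class, steps that start from two molecules, all from a public data set, all recomputed at one level. Membership goes by the changing bonds and by which of them share an atom, not by what else the molecules bear; the largest member has 10 non-hydrogen atoms. One reactant is acetaldehyde, `C[CH:4]=[O:8]`. Its carbonyl carbon C4 bears a methyl group and a hydrogen and is double-bonded to the carbonyl oxygen O8, which has no other neighbour. The second reactant is methylhydrazine, `[CH3:5][NH:1]N`. Its substituted nitrogen N1 bears the methyl carbon C5, a hydrogen and an amino group. The methyl carbon C5 has N1 as its one neighbour among the heavy atoms of this molecule. The nitrogen N1 becomes bonded to the carbonyl carbon C4, and C5 becomes bonded to the carbonyl oxygen O8. C4-O8 drops to a single bond. At the saddle point the reacting atoms N1, C4, O8 and C5 form a ring of four atoms. The product is `[CH3:5][O:8][C@@H:4](C)[NH:1]N`, in which C4 is a stereocentre bearing a methyl group, a hydrogen, O8 and N1. O8 now bears C5, which makes it the oxygen of a methoxy group. N1 now bears C4, a hydrogen and the amino group. All the structures as drawn are neutral. Measured from the separated molecules, the two barriers share one level, B3LYP-D3(BJ)/def2-SVP, which also gave geometries and harmonic frequencies; each gas counts as ideal, 1 atm, 298.15 K; in this class two molecules meet at the saddle point. Zero-point energy, thermal enthalpy and entropy all change on the way up; the first two changes, and minus the temperature times the third, make the electronic barrier a free energy of activation. For this step the calculation gives 58.7 kcal/mol in electronic energy and 71.7 kcal/mol in free energy: its correction is +13.0 kcal/mol. Taken alone the entropy term amounts to +12.7 kcal/mol; joining two freely moving molecules into one unit at the saddle point trades translation and rotation for vibration. 120 steps counted for the class: a median correction of +14.0 kcal/mol, four in five between +11.8 kcal/mol and +15.4 kcal/mol; this step's correction lies inside that range. On a further step of the class add 14.0 kcal/mol to the electronic barrier and keep a margin of 2.2 kcal/mol: that held in at least four of five counted steps. 58.7 kcal/mol plus 14.0 kcal/mol makes 72.7 kcal/mol; computed: 71.7 kcal/mol; the gap, 1.0 kcal/mol, lies inside the margin.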